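`Cl[C:5]#[N+:8][N-:9]c1ccccc1.Cl[C:2]#[CH:1]>>Cl[c:5]1[n:8][n:9](-c2ccccc2)[cH:1][c:2]1Cl`

`Cl[C:5]#[N+:8][N-:9]c1ccccc1.C[C:2]#[CH:1]>>C[c:2]1[c:5](Cl)[n:8][n:9](-c2ccccc2)[cH:1]1`

Taken from left to right as drawn, each of the two reactions is a 1,3-dipolar cycloaddition of a nitrile imine to an alkyne.

One group separates the two reactions: the chloro member has a chlorine atom on C2 of the alkyne, and the methyl member has a methyl group on C2. On the left-hand side of each stand two molecules. One is the nitrile imine, in which C5 bears a chlorine atom and a triple bond to N8, N8 carries a positive formal charge and a bond to N9, and N9 carries a negative formal charge and a phenyl group. The other is the terminal alkyne, whose C1 bears hydrogen and a triple bond to C2. On the right-hand side of each stands one molecule, with a five-membered ring of C5, N8, N9, C1 and C2 and no formal charges. Two bonds form, C5-C2 and N9-C1. No triple bond remains on that side: C5 stays joined to N8, and C2 to C1, within the ring. The changed group sits on C2 on both sides, directly on an atom whose bonds change. In the ring, C2 stands between C1, which bears hydrogen, and C5, which bears the chlorine atom of the nitrile imine.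

Neither the kind of energy nor the medium changes: each number is an electronic reaction energy in the gas phase; a difference of 1.0 kcal/mol or less is too close to call; above that, the lower reaction energy is the more negative or less positive one; at neither level is a structure relaxed again: reactants and products stand as optimised at B3LYP-D3(BJ)/def2-SVP; either member's reaction energy is a difference between the separate, relaxed molecules of the two sides: right-hand side less left-hand side.

For the reaction energy at B3LYP-D3(BJ)/def2-SVP the calculation returns -116.5 kcal/mol for the chloro member and -112.3 kcal/mol for the methyl member: a difference of 4.2 kcal/mol, and the chloro member lies lower.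

The reaction energies at B3LYP-D3(BJ)/def2-TZVP are -109.3 kcal/mol (the chloro member) and -104.3 kcal/mol (the methyl member), so that the chloro member lies 5.0 kcal/mol lower.

On paper, the methyl member's reaction forwards and the chloro member's backwards add up to an exchange, whose energy is the methyl member's reaction energy less the chloro member's.

As the level changes, the chloro member's reaction energy shifts by +7.2 kcal/mol, the methyl member's by +8.0 kcal/mol; that takes the difference from +4.2 kcal/mol to +5.0 kcal/mol: a change of 0.8 kcal/mol.

Within the class (190 counted pairs from 199 reactions), this change of level shifts a reaction energy by 8.5 kcal/mol and the difference within a pair by 0.5 kcal/mol, median sizes; in eight pairs out of ten the difference changes by at most 0.8 kcal/mol; of 136 pairs with a lower member at B3LYP-D3(BJ)/def2-SVP, that member is still the lower at B3LYP-D3(BJ)/def2-TZVP in 128, the other one in none, and the call is too close in 8; the pairs counted for the class include this pair.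

If a pair is a new one of this class, the difference at B3LYP-D3(BJ)/def2-SVP serves as the estimate at B3LYP-D3(BJ)/def2-TZVP, to within 0.8 kcal/mol eight times out of ten; the ranking is kept in 128 of 136 ranked pairs; one reaction energy alone shifts by 8.5 kcal/mol in the median, at least double the 0.5 kcal/mol of a difference; whether either level is right in itself, these counts do not say.

The rule, applied to this pair, misses by 0.8 kcal/mol, within the 0.8 kcal/mol allowed; at B3LYP-D3(BJ)/def2-SVP as at B3LYP-D3(BJ)/def2-TZVP, the lower reaction energy belongs to the chloro member.

How often such an estimate holds was counted on some computed cases of the class; for further cases it may hold less often.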